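Take the named atoms one reaction at a time, the way I read any scheme: `C[NH:2][NH:6][CH2:3][CH2:5]O>>C/[N:2]=[NH+:6]\[CH2-:3].O[CH3:5]` is the first reaction and `[H]/N=[C:8]([O:10][CH:4]=O)/[CH:13]=N/[H]>>N=[C:8]=[O:10].[H]/N=[CH:13]/[CH:4]=O` the second.

Start with the first one. N2 is a nitrogen carrying a methyl group and H2, and it is bonded to N6. N6 is the neighbouring nitrogen: it bears one hydrogen of its own and ties the nitrogen pair to the carbon chain through C3. C3 is a methylene carbon on N6, and C5 is the next methylene along, the carbon that bears the hydroxyl group. H2 is the hydrogen on N2, the one hydrogen that I give a name. Read along the molecule and you meet a methyl group, N2, N6, C3, C5 and a hydroxyl group at the other end. There is no ring, no double bond and no formal charge anywhere in it, and I count ten hydrogens: three on the methyl group, one on each nitrogen, two on each methylene and one on the oxygen.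

Next comes the second one. C8 is a carbon with three neighbours: an imine nitrogen bearing one hydrogen, O10 and C13. O10 is the oxygen that links C8 to C4. C4 is a formyl carbon, carrying one hydrogen and a double bond to an oxygen of its own, so C4 and O10 make up a formate ester. C13 is an imine carbon, carrying one hydrogen and a double bond to a nitrogen that bears a hydrogen. Again there is no ring and no formal charge, but here I count three double bonds and four hydrogens: one on each imine nitrogen, one on C13 and one on C4.

Now the changes in the first reaction. H2 leaves N2, so N2-H2 breaks. C5-C3 breaks, and the chain comes apart between its two methylene carbons. The new bond is C5-H2: H2 lands on C5, and C5 comes away with its hydroxyl group as methanol, a carbon that began with two hydrogens and ends with three. The other fragment keeps the methyl group, N2, N6 and C3. N6-N2 rises to a double bond. The drawing puts a plus charge on N6, which still bears its own hydrogen, and a minus charge on C3, a methylene end right beside it. That fragment is neutral overall, yet it has two formal charges the starting molecule lacked, and it has the one double bond in the whole reaction. At the transition state the reacting atoms N2, H2, C5, C3 and N6 form a ring of five atoms.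

Now the changes in the second reaction. C4 leaves O10, so C4-O10 breaks, and C13 leaves C8, so C8-C13 breaks. The new bond is C4-C13: the formyl carbon lands on the imine carbon, and the formyl group has moved from an oxygen to a carbon. C8-O10 rises to a double bond. C8 began with one double bond, to its imine nitrogen, and ends with two, one to that nitrogen and one to O10. That unit comes away as isocyanic acid, its nitrogen still bearing its hydrogen. The other product has C13 and C4 side by side, C13 with its imine and C4 with its carbonyl oxygen, and each of them still carrying its one hydrogen. Nothing in the drawing is charged at either end of the arrow, and no hydrogen changes its partner. At the transition state the reacting atoms C4, O10, C8 and C13 form a ring of four atoms.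

Lay the two drawings side by side and some things line up. Each has one bond that forms and two that break, each loses a carbon-carbon bond, and each gains a new double bond in a product. Each starts as one molecule without a ring and ends as two molecules. Much else differs. The first reaction moves a hydrogen, the second a formyl carbon. The first makes a carbon-hydrogen bond and also loses a nitrogen-hydrogen bond; the second makes a carbon-carbon bond and also loses a carbon-oxygen bond. The ring of reacting atoms includes a hydrogen in the first reaction and four heavy atoms in the second. The first starting molecule has six heavy atoms, a nitrogen pair and a hydroxyl group; the second has seven, two imines and an ester link. Charges appear in one product of the first reaction and in neither product of the second.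

Check the atoms at the ends of the changing bonds in both drawings: one or more of the bonds that form or break in the first reaction end at a hydrogen atom, in the second reaction none does; both start from one molecule and end as more than one; the two are paired because their electronic barriers lie within 5.0 kcal/mol, their heavy atoms within three, they share no molecule and are not of one class.

Each barrier is counted from the minimum at the reactant end of the path; all stand at ωB97M-V/def2-TZVP on geometries from B3LYP-D3(BJ)/def2-SVP in the gas phase. Temperature 298.15 K; zero-point and thermal terms from a frequency calculation at B3LYP-D3(BJ)/def2-SVP.

From electronic energy to free energy, the first reaction's barrier in kcal/mol reads 78.6 (electronic energy), 73.7 (zero-point energy added), 73.8 (enthalpy), 74.0 (free energy, harmonic, 1 atm), 73.7 (free energy, low modes after Grimme, 1 M).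

From electronic energy to free energy, the second reaction's barrier in kcal/mol reads 77.8 (electronic energy), 74.2 (zero-point energy added), 74.3 (enthalpy), 74.4 (free energy, harmonic, 1 atm), 74.4 (free energy, low modes after Grimme, 1 M).

Back on the drawings, each has one molecule on the left of the arrow and two on the right. From 1 atm to 1 M neither free-energy barrier moves: in each reaction one species becomes one saddle point. What is left of the last step once the standard state is set aside, -0.3 in the first reaction and 0.0 kcal/mol in the second, is the low modes' treatment after Grimme.

In electronic energy and in free energy (low modes after Grimme, 1 M) alike the two barriers lie within 1.0 kcal/mol of each other. Zero-point energy changes the first reaction's barrier less the second's by -1.3, the step to enthalpy by 0.0, the step to free energy by +0.1 and the last step by -0.3 kcal/mol: -1.5 kcal/mol in all, from +0.8 kcal/mol in electronic energy to -0.7 kcal/mol in free energy (low modes after Grimme, 1 M); a plus raises the first reaction's barrier against the second's. Of the four steps zero-point energy moves the gap most; among pairs of this kind (a hydrogen at the changing bonds in one reaction alone; both from one molecule to more than one) drawn as this one is, computed alike, in which one step leads at all, it is that step in 81 of every 100. With zero-point energy the first reaction's barrier changes by -4.9 and the second reaction's by -3.6 kcal/mol: the lower step, by 1.3 kcal/mol, is the first reaction's.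

N2-H2 sits at the methyl-bearing nitrogen of the chain, at the end of the nitrogen pair away from C3. The first reaction has ten modes above 2,500 cm-1 in the reactant and nine at the saddle point; the second has four and four; in both the first count equals the number of bonds to hydrogen atoms; N2-H2, the one bond to hydrogen that breaks in the first reaction, stands beside one such mode that is missing at its saddle point; the second reaction has no bond to hydrogen that breaks and keeps every such mode.

Every hydrogen in both drawings sits on a carbon, a nitrogen or an oxygen, and beside those bonds stands everything else: the modes above 2,500 cm-1 move the first reaction's barrier by -4.4 and the second's by 0.0 kcal/mol: the first reaction's part is the lower by 4.4 kcal/mol; all other modes together move the first's by -0.5 and the second's by -3.6 kcal/mol.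

Look again at the two drawings, methanol leaving in one and isocyanic acid in the other: in this pair, as in 82 of 100 of its kind, the lower zero-point step is that of the reaction with a hydrogen among the atoms whose bonds form or break; here every pair of the kind is counted, whichever step leads, and only the two zero-point steps are compared.

Stretches of bonds to hydrogen make up the modes above 2,500 cm-1; the first reaction's saddle point has one such stretch fewer than the reactant, that of the bond to hydrogen that breaks, and that stretch's zero-point energy comes off the barrier; the modes above 2,500 cm-1 put 4.4 kcal/mol between the two zero-point steps, and all other modes together take back 3.1 kcal/mol of it.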